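`N#C[C:1]#[N+:7][O-:6].O=C1CCC[CH:3]=[C:8]1F`

What does swapping the cyano group on C1 for a bromine do to this cycloaddition, given that nothing else is touched?

Setup for later me. The enone partner is `O=C1CCCC=C1F` in both reactions. The three-atom partner is `N#C[C:1]#[N+:7][O-:6]` in the cyano member and `Br[C:1]#[N+:7][O-:6]` in the bromo member. The whole cyano reaction reads `N#C[C:1]#[N+:7][O-:6].O=C1CCC[CH:3]=[C:8]1F>>N#C[C:1]1=[N:7][O:6][C@H:3]2CCCC(=O)[C@@:8]12F`. Two bonds form, C1-C8 and O6-C3, and the reacting atoms make a ring of five atoms at the transition state. The varied group sits directly on C1, an atom that takes on a new bond. C8 carries the fluorine and is joined to the carbonyl carbon; C3 is the other alkene carbon.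

Open questions: how high is each barrier? What happens to the bond at C1, and to the bond at the far end of the three-atom unit? Where does the charge sit? Where does each step end?

Convention before any energy: unless something else is named, an energy here is an electronic energy at ωB97M-V/def2-TZVP on geometries from B3LYP-D3(BJ)/def2-SVP in the gas phase, and a barrier is counted from the separated molecules. On the barrier itself, from the cyano member to the bromo member the barrier in electronic energy above the separated molecules at ωB97M-V/def2-TZVP//B3LYP-D3(BJ)/def2-SVP in the gas phase goes down by 4.7 kcal/mol, from 14.5 kcal/mol to 9.8 kcal/mol.

Now the saddle points. As for where they lie along the path, the transition state is early in both members. The group stands on C1. The bond to ask about next is C1-C8. In the optimised structures, C1-C8 at the transition state of the cyano member, 2.22 Å, is shorter than that bond at the transition state of the bromo member, 2.26 Å.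

Then the charges, with one note on terms: by bond order is meant the Wiberg bond order in the IAO basis, by charge the IAO charge, at B3LYP-D3(BJ)/def2-SVP. On the substituted carbon, the charge on C1 at the transition state of the cyano member, -0.01 e, is more positive than that at the transition state of the bromo member, -0.12 e. At the oxygen end of the three-atom unit, the charge on O6 at the transition state of the cyano member, -0.26 e, is more positive than that at the transition state of the bromo member, -0.30 e. For the remaining things I checked, the two members are about the same in the O6-C3 distance, the charge on C8 and the charge on C3, all at the transition state.

Where does each step end? Computed for the two products `N#CC1=NO[C@H]2CCCC(=O)[C@@]12F` and `O=C1CCC[C@H]2ON=C(Br)[C@@]12F`, the reaction energy in electronic energy between the separate, relaxed molecules of the two sides at ωB97M-V/def2-TZVP//B3LYP-D3(BJ)/def2-SVP in the gas phase for the cyano member, -46.1 kcal/mol, is higher than that for the bromo member, -52.3 kcal/mol.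

One more check, the barrier taken at the level of the geometries: the barrier in electronic energy above the separated molecules at B3LYP-D3(BJ)/def2-SVP in the gas phase for the bromo member, 5.5 kcal/mol, is lower than that for the cyano member, 11.4 kcal/mol.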